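The two reactants are `N/[CH:5]=[CH:8]\O` and `[H]/N=[CH:1]\[NH:2]N`. In the former, C5 and C8 are joined by a double bond; C5 carries an amino group and C8 a hydroxyl group. In the latter, C1 is doubly bonded to an imine nitrogen and singly bonded to N2, and N2 in turn carries a terminal amino group. The product is `[H]/N=[CH:1]\[CH:8](O)[CH:5](N)[NH:2]N`. Reading the drawings side by side tells what has to happen. C1 is now attached to C8, so C1-C8 forms. N2 is now attached to C5, so N2-C5 forms. C1 and N2 are bonded to one another in the reactant and separated in the product, so N2-C1 breaks. C8-C5 drops to a single bond. In effect the two carbons of the double bond are inserted between C1 and N2, and the imine unit and the hydrazine unit end up on neighbouring carbons. The reacting atoms C1, N2, C5 and C8 form a ring of four atoms at the transition state.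

How high is the saddle point of such a four-centre exchange? To fix the convention, energies are given in electronic energy at ωB97M-V/def2-TZVP//B3LYP-D3(BJ)/def2-SVP in the gas phase, unless something else is named, and a barrier is counted from the complex of the two partners. For this reaction the calculation finds a barrier of 56.3 kcal/mol in electronic energy above the complex of the two partners at ωB97M-V/def2-TZVP//B3LYP-D3(BJ)/def2-SVP in the gas phase. The two ends of the path are related by a reaction energy of 0.0 kcal/mol in electronic energy between the minima at the two ends of the path at ωB97M-V/def2-TZVP//B3LYP-D3(BJ)/def2-SVP in the gas phase.

What does a collection of related reactions say about this barrier when the case itself is set aside? The collection has to be described before its numbers are used. The class is defined by the bonds that form, break and change their bond order (C1-C8 and N2-C5 form, N2-C1 breaks, and C8-C5 changes its bond order), by two reactant molecules and by the RGD1 data set, computed anew at B3LYP-D3(BJ)/def2-SVP; nothing else is shared by rule. The numbers of the class are counted over 47 of the reactions of this class from the RGD1 data set that we have computed anew, each with a path of our own that joins its two ends. The anchor is a median barrier of the class of 56.5 kcal/mol in electronic energy above the complex of the two partners. Toward the bottom of the distribution stands a 10th-percentile barrier of the class of 45.6 kcal/mol. Applied to the present case, the class card's estimate of 56.7 kcal/mol for the barrier in electronic energy above the complex of the two partners at ωB97M-V/def2-TZVP//B3LYP-D3(BJ)/def2-SVP in the gas phase, made without this reaction, came out 0.4 kcal/mol too high. The reliability of this procedure across the collection is described by a mean absolute error of 7.3 kcal/mol for the card's own estimate of the barrier in electronic energy (the median of the other members), each member left out in turn.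

The geometry can be treated in the same manner, one bond at a time. For the carbon-carbon bond, the collection has a 90th-percentile C1-C8 length of 2.14 Å at the transition states of the class; the class card's estimate of 1.80 Å for C1-C8 at the transition state, made without this reaction, came out 0.21 Å too long. For the carbon-nitrogen bond that is made, the distribution shows a median N2-C5 length of 2.02 Å at the transition states of the class and a 10th-percentile N2-C5 length of 1.61 Å, and the class card's estimate of 2.02 Å for N2-C5 at the transition state, made without this reaction, came out 0.07 Å too short. For the carbon-nitrogen bond that is given up, there is a median N2-C1 length of 1.54 Å at the transition states of the class, and the class card's estimate of 1.54 Å for N2-C1 at the transition state, made without this reaction, came out 0.06 Å too short. The optimised saddle point of this reaction has lengths of 1.59 Å for C1-C8 and 2.09 Å for N2-C5 and 1.60 Å for N2-C1 at the transition state. Between the two bonds to nitrogen, N2-C5 at the transition state, 2.09 Å, is longer than N2-C1, 1.60 Å.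

Lengths of different bond types do not by themselves tell how far the individual changes have come. For that question, bond orders are Wiberg bond orders in the IAO basis, at B3LYP-D3(BJ)/def2-SVP. On this scale C1-C8 is further along than N2-C5 at the transition state, and C1-C8 is further along than N2-C1 at the transition state. For the two bonds at N2, N2-C1 and N2-C5 are about equally far along at the transition state. As to the place of the saddle point along the path, this is a central transition state.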